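For the step `C[N:4]=[N+:8]=[N-:1].N#Cc1cccc([C:9]#[CH:3])c1>>C[n:4]1[n:8][n:1][c:9](-c2cccc(C#N)c2)[cH:3]1`, how high is the barrier, how long are the forming bonds N4-C3 and N1-C9 at the transition state, and where does that transition state lie along the path?

The forecaster reasoned that the cyano group on the aryl ring would make the alkyne a somewhat better acceptor. The step drawn here, read from left to right, is a 1,3-dipolar cycloaddition of an azide to an alkyne. Partner A is `C[N:4]=[N+:8]=[N-:1]`, which bears N1, N4 and N8, and partner B is `[CH:3]#[C:9]c1cccc(C#N)c1`, which bears C3 and C9.

The structures can be read as follows. In partner A the methyl group stands on N4, and N8 lies between N4 and N1 in the azide chain. N8 carries the formal positive charge and N1 the formal negative charge. In partner B a triple bond joins C3 to C9. C3 carries hydrogen, C9 carries the aryl ring, and the cyano group stands meta on that ring. Two bonds form, N4-C3 and N1-C9. In the product N4, N8, N1, C9 and C3 make up a ring of five atoms.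

The forecaster reasoned that the cyano group would work mainly inductively from its meta position, so the activation should be mild. The forecaster assumed that an uncatalysed addition would be slow by nature, and it reasoned that the barrier would come out slightly below that of an unactivated alkyne. The forecaster expected the two forming bonds to be unequal at the transition state. It mistook N4 for the electrophilic end, which in an azide is the terminal nitrogen, here N1, and reasoned that C3 would gather the negative character. It argued that a carbon with only a hydrogen on it would be easy to reach, so N4-C3 should be the shorter bond. The aryl group on C9 was thought to obstruct the approach of N1, so N1-C9 should stay the longer bond. The forecaster judged that both distances would stay well beyond final bond lengths and that the azide would bend only modestly. It concluded that the transition state would be central.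

Now the calculation. In it, the path runs in one stage. The optimised saddle point has an N4-C3 distance of 2.13 Å at the transition state. The forecast of 2.17 Å for N4-C3 proved 0.04 Å too long, which counts as a hit. At the aryl-bearing carbon the structure shows an N1-C9 distance of 2.28 Å. The forecast of 2.30 Å for N1-C9 proved 0.02 Å too long, which counts as a hit. The finished ring has an N4-C3 distance of 1.36 Å at the product end of the path and an N1-C9 distance of 1.37 Å.

The next question is how far the bonds have come. Here by bond order is meant the Wiberg bond order in the IAO basis, by charge the IAO charge, at B3LYP-D3(BJ)/def2-SVP. The two new bonds stand at a bond order of 0.30 for N4-C3 at the transition state and a bond order of 0.26 for N1-C9. The azide chain and the alkyne carry a bond order of 1.46 for N4-N8, a bond order of 2.15 for N8-N1 and a bond order of 2.50 for C3-C9. N4-C3 has covered 23% of the way to its product bond order, and N1-C9 has covered 20% of the way to its product bond order. The two forming bonds have made 21% of their change in bond order on average, with a synchronicity of 0.91 at the transition state. The blind forecast that the transition state would be central does not hold: this is an early transition state.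

Next come the frontier orbitals. Partner A has the HOMO of partner A at -7.0 eV at B3LYP-D3(BJ)/def2-SVP and the LUMO of partner A at -0.8 eV at B3LYP-D3(BJ)/def2-SVP. Partner B has the HOMO of partner B at -7.1 eV at B3LYP-D3(BJ)/def2-SVP and the LUMO of partner B at -1.9 eV at B3LYP-D3(BJ)/def2-SVP. The gap from the HOMO of partner B to the LUMO of partner A at B3LYP-D3(BJ)/def2-SVP, 6.4 eV, is larger than the gap from the HOMO of partner A to the LUMO of partner B at B3LYP-D3(BJ)/def2-SVP, 5.1 eV. Charge moves between the two as well: partner A has given up 0.04 e of charge at the transition state, and partner B has taken up 0.04 e of charge at the transition state.

Now the energies. Unless something else is named, an energy here is an electronic energy at ωB97M-V/def2-TZVP on geometries from B3LYP-D3(BJ)/def2-SVP in the gas phase and a barrier is counted from the complex of the two partners. The whole step comes with a reaction energy that comes to -73.5 kcal/mol between the minima at the two ends of the path, in electronic energy at ωB97M-V/def2-TZVP//B3LYP-D3(BJ)/def2-SVP in the gas phase. The climb can be split into distortion and interaction: the 16.8 kcal/mol of electronic energy to distort partner A, the 9.1 kcal/mol of electronic energy to distort partner B and the electronic interaction energy of -11.8 kcal/mol between them add up to the barrier of 14.1 kcal/mol in electronic energy above the separated molecules at B3LYP-D3(BJ)/def2-SVP in the gas phase. Of the two distortions, the electronic distortion energy of partner B at B3LYP-D3(BJ)/def2-SVP in the gas phase, 9.1 kcal/mol, is smaller than that of partner A, 16.8 kcal/mol. Finally, the step has a barrier that comes to 22.6 kcal/mol above the complex of the two partners, in electronic energy at ωB97M-V/def2-TZVP//B3LYP-D3(BJ)/def2-SVP in the gas phase. The blind forecast of 19.0 kcal/mol for the barrier in electronic energy above the complex of the two partners at ωB97M-V/def2-TZVP//B3LYP-D3(BJ)/def2-SVP in the gas phase proved 3.6 kcal/mol too low.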